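How far off is a forecast made from the structures alone for this step, item by item?

Let us begin with what the forecaster could see, and what not. It could see the structures and was told which bonds change, along with the level and the medium; it could see no number of the calculation. Here is the step as drawn: `c1cccc(-c2oc(nn2)COc2cnn(c(=O)[c:2]2[Cl:8])-c2ccccc2)c1.C[S-:6]>>c1ccccc1-n1c(=O)[c:2](c(cn1)OCc1oc(nn1)-c1ccccc1)[S:6]C.[Cl-:8]`. The step is an attack of an anion at an aromatic carbon that bears a halogen.

Read the drawing slowly. The substrate carries a six-membered ring with two adjacent nitrogens and a carbonyl group. C2 of that ring bears Cl8 and stands next to the carbonyl carbon. The ring carbon on its other side bears an ether arm, and that arm carries a further five-membered ring with a phenyl group on it. The methanethiolate has its negative charge on S6. C2-S6 forms and C2-Cl8 breaks, and Cl8 leaves as chloride.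

Now the forecaster's thinking. The forecaster reasoned that the ring should be electron-poor. It thought the ether oxygen would cost some stabilisation by donating electrons where the negative charge would gather. It thought the distant five-membered ring would help only through the field effect of the ether arm. The forecaster pictured the sulfur at the saddle point well short of its final bond. It expected C2-Cl8 to be stretched there, since the anion would have begun to move charge onto chlorine. The forecaster reasoned that the barrier would have to pay for giving up part of the binding between the two partners and for breaking the ring's conjugation. It reasoned that the thiolate would be a strong nucleophile but not a hard-driving one.

Now for the calculation. Energies and structures are those of a neural network potential named OrbMol v2. Numbers mean gas-phase electronic energy, counted from the complex of both partners, unless said otherwise. The step as a whole carries a -37.2 kcal/mol reaction energy between the two end minima, where the products remain together as one complex. Next, the height of the climb: the calculation returns a barrier that comes to 6.4 kcal/mol. The blind forecast of 13.0 kcal/mol for the barrier lay 6.6 kcal/mol too high. The path began from a single initial conformer.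

Now the geometry of the saddle point, bond by bond. GFN2-xTB provided the Wiberg bond orders and the charges. Take C2-S6. The product side has C2-S6 of length 1.77 Å in the path's last minimum. The saddle point shows a bond order of 0.39 for C2-S6 at the saddle point and C2-S6 measuring 2.35 Å in the transition state. The forecast of 2.25 Å for C2-S6 was 0.10 Å too short.

The other bond to look at is C2-Cl8. The reactant side has C2-Cl8 measuring 1.71 Å in the path's first minimum. The saddle point shows a bond order of 0.95 for C2-Cl8 in the transition state and C2-Cl8 measuring 1.75 Å at the saddle point. The forecast of 2.00 Å for C2-Cl8 turned out 0.25 Å too long. The potential was built to copy ωB97M-V with def2-TZVPD. The energy of the saddle point was lowered by three tenths of a kcal/mol, a correction fitted to DFT on similar steps.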